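In the reactant `N#[C:5][C@H:3](N)/[C:8](N)=[N:7]/N`, C3 is a stereocentre that carries one hydrogen, an amino group, the cyano carbon C5 and the amidrazone carbon C8. C8 bears an amino group of its own and is drawn with a double bond to N7, and N7 in turn holds a terminal amino group. The product `N#[C:5][N:7](N)/[C:8](N)=[CH:3]/N` has the cyano group on N7. The whole change reads `N#[C:5][C@H:3](N)/[C:8](N)=[N:7]/N>>N#[C:5][N:7](N)/[C:8](N)=[CH:3]/N`. The cyano carbon therefore moves across the three-atom unit made of C3, C8 and N7: C3-C5 breaks and N7-C5 forms. Within that unit the drawn double bond changes place: C3-C8 rises to a double bond, and C8-N7 drops to a single bond. At the saddle point the reacting atoms C5, C3, C8 and N7 form a ring of four atoms.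

The saddle point and the minima on both sides of it were optimised at B3LYP-D3(BJ)/def2-SVP in the gas phase; every other level enters as a single point on those geometries. Two questions are open. How high is the climb for this migration of a cyano group? And how much does the answer move when the level is changed?

A convention comes before any energy: unless something else is named, an energy here is an electronic energy at B3LYP-D3(BJ)/def2-SVP in the gas phase, and a barrier is counted from the minimum at the reactant end of the path.

For the barriers the calculation finds that on the geometries optimised at B3LYP-D3(BJ)/def2-SVP, the saddle point's and those of the minima on both sides, the barrier in electronic energy above the minimum at the reactant end of the path in the gas phase comes to 55.5 kcal/mol at B3LYP-D3(BJ)/def2-SVP, 55.2 kcal/mol at B3LYP/def2-SVP and 59.7 kcal/mol at ωB97M-V/def2-TZVP.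

The reaction energies are taken in the same order of levels. At the geometry's own level the step has a reaction energy in electronic energy between the minima at the two ends of the path at B3LYP-D3(BJ)/def2-SVP in the gas phase that comes to 17.5 kcal/mol. With the dispersion term left out, the result is a reaction energy in electronic energy between the minima at the two ends of the path at B3LYP/def2-SVP//B3LYP-D3(BJ)/def2-SVP in the gas phase that comes to 17.4 kcal/mol. The third level yields a reaction energy in electronic energy between the minima at the two ends of the path at ωB97M-V/def2-TZVP//B3LYP-D3(BJ)/def2-SVP in the gas phase that comes to 20.6 kcal/mol.

What remains is the shift of the barrier against the geometry's own level. As for the dispersion term, at B3LYP-D3(BJ)/def2-SVP, in electronic energy, the D3(BJ) dispersion term moves the barrier, counted from the minimum at the reactant end of the path, by 0.4 kcal/mol, which counts as about the same. For the other level, set against B3LYP-D3(BJ)/def2-SVP, ωB97M-V/def2-TZVP//B3LYP-D3(BJ)/def2-SVP raises the barrier, counted from the minimum at the reactant end of the path, by 4.2 kcal/mol, both in electronic energy in the gas phase.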